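At the reactant end of the path stands a six-membered carbocycle with two ethyl groups on one ring carbon and a three-atom chain of carbon and two oxygens built out from another ring carbon. The reaction as drawn is `CCC1(CC)CC[C:6](=[O+:7][O-:3])[CH2:1]C1>>CCC1(CC)CC[C:6]([O:7][OH:3])=[CH:1]C1`.

The step drawn here, read from left to right, is a 1,4-shift of a hydrogen from the syn alkyl group of a carbonyl oxide to its end oxygen.

In the reactant, C6 is a ring carbon doubly bonded to O7. O7 bears the formal positive charge and is singly bonded to O3, and O3 bears the formal negative charge and ends the chain. C1 is the ring methylene beside C6, and one of its two hydrogens is named H1. The ethyl groups stand on the ring carbon that lies three bonds from C6 in either direction around the ring, and that carbon carries no label.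

On the right-hand side of the drawing the former H1 is bound to O3 and the formal charges are gone. The chain from C6 now reads O7, O3, H1. H1-O3 forms and H1-C1 breaks. C1-C6 rises to a double bond and C6-O7 drops to a single bond. The route from C1 to O3 runs through C6 and O7. The six-membered ring and both ethyl groups appear on the two sides of the drawing alike.

The drawings fix connectivity; the energy profile and the bond orders along the path belong to the calculation. What follows is electronic energy at B3LYP-D3(BJ)/def2-SVP in the gas phase, with each barrier counted from the minimum at the reactant end of the path, wherever nothing else is named. In the same way, bond orders are Wiberg bond orders in the IAO basis.

Start with H1 and the two atoms named in its changing bonds, C1 and O3. 4% of the way along the stretch of the path in which the bonds change, the electronic energy at B3LYP-D3(BJ)/def2-SVP in the gas phase lies 4.9 kcal/mol above the minimum at the reactant end of the path; H1-O3 measures 1.88 Å (bond order 0.07), H1-C1 measures 1.12 Å (0.84).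

Where does the transition state lie? The transition state is reached at 35% of the stretch of the path in which the bonds change.

How far have the forming and breaking bonds moved in bond order at that saddle point? At the transition state the two forming and breaking bonds stand, on average, at 42% of their change in bond order; under 40% counts as early and over 60% as late, so it is central; the per cent of the stretch measures something else, the place on the way.

How high is the barrier? The calculation finds a barrier that comes to 15.0 kcal/mol above the minimum at the reactant end of the path, in electronic energy at B3LYP-D3(BJ)/def2-SVP in the gas phase. Beside it stands a barrier that comes to 14.9 kcal/mol above the minimum at the reactant end of the path, in electronic energy at ωB97M-V/def2-TZVP//B3LYP-D3(BJ)/def2-SVP in the gas phase.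

The path has a single stage.

Past the transition state, H1 is again the atom to look at, with H1-O3 and H1-C1 in view. 51% of the way along the stretch of the path in which the bonds change, the electronic energy at B3LYP-D3(BJ)/def2-SVP in the gas phase lies 6.3 kcal/mol above the minimum at the reactant end of the path; H1-O3 measures 1.10 Å (bond order 0.64), H1-C1 measures 1.58 Å (0.21).

From the point at 51% of that stretch the energy has 24.9 kcal/mol yet to fall to the minimum at the product end of the path. The calculation gives a reaction energy of -18.6 kcal/mol between the minima at the two ends of the path, in electronic energy at B3LYP-D3(BJ)/def2-SVP in the gas phase.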